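In the nitrone `COC(=O)C[N+:8](=[CH2:5])[O-:9]`, N8 carries the methylene end C5, the oxygen O9 and a side chain in which a second methylene links N8 to a methyl ester group; N8 bears the formal positive charge and O9 the formal negative one. In the alkyne `FC(F)[C:2]#[CH:3]`, C3 is the terminal carbon, with one hydrogen, and C2 carries the difluoromethyl group. The step as drawn is `COC(=O)C[N+:8](=[CH2:5])[O-:9].FC(F)[C:2]#[CH:3]>>COC(=O)C[N:8]1[CH2:5][C:2](C(F)F)=[CH:3][O:9]1`. The step drawn here, read from left to right, is a 1,3-dipolar cycloaddition of a nitrone to an alkyne.

The product `COC(=O)C[N:8]1[CH2:5][C:2](C(F)F)=[CH:3][O:9]1` is a neutral molecule built on a ring of five atoms, in the sequence N8, C5, C2, C3, O9. Two new bonds stand on the product side: C5-C2 joins the methylene end to the alkyne carbon that bears the difluoromethyl group, and O9-C3 joins the oxygen to the terminal carbon. No pair of bonded atoms on the reactant side is left entirely apart. C5-N8 drops to a single bond, and C2-C3, a triple bond in the alkyne, is a double bond in the ring. The formal charges on N8 and O9 are gone from the drawing.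

Both levels are run on one set of geometries, from B3LYP-D3(BJ)/def2-SVP; each reaction energy is taken between the separate, relaxed molecules of the two sides; the energies are electronic, in the gas phase. The reaction energy of this step is -60.7 kcal/mol at B3LYP-D3(BJ)/def2-SVP, -51.6 kcal/mol at B3LYP-D3(BJ)/def2-TZVP; that is a shift of +9.1 kcal/mol. Over 416 counted steps of this class, the shift has a median of +7.6 kcal/mol, eight of ten from +6.4 kcal/mol to +8.9 kcal/mol; this step, one of those counted, lies over that span. On a further step of the class, its reaction energy at B3LYP-D3(BJ)/def2-SVP plus 7.6 kcal/mol stands for the one at B3LYP-D3(BJ)/def2-TZVP, give or take 1.3 kcal/mol (how far the span above reaches from its median); that margin is on the change of level alone. Applied to this step, the rule turns -60.7 kcal/mol into -53.1 kcal/mol (plus 7.6 kcal/mol); the value computed at B3LYP-D3(BJ)/def2-TZVP is -51.6 kcal/mol, a gap of 1.5 kcal/mol, outside the margin.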